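`[H]/[N:8]=[O+:6]/[NH-:9].[OH2:4]`

Student: When water adds to this small nitrogen-oxygen-nitrogen chain, what do the atoms do along the way, and how high is the hill?

Tutor: Start with the bonds. N9-O4 forms, N8-H4 forms, O4-H4 breaks, and N8-O6 drops from a double to a single bond. That is the whole list as the structures are drawn, so let us see where these atoms sit.

The chain is `[H]/[N:8]=[O+:6]/[NH-:9]`. O6 stands in the middle and carries the formal positive charge. N8 is drawn with a double bond to O6, and N9, at the other end, carries the formal negative charge. Each nitrogen holds one hydrogen. The water is `[OH2:4]`, with O4 as its oxygen and H4 as the hydrogen that is going to move. The product is `[NH2:8][O:6][NH:9][OH:4]`. There the formal charges are gone, N8 holds two hydrogens, and N9 carries a hydroxyl group whose oxygen is O4.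

Now count the atoms that take part: N8, O6, N9, O4 and H4. Water spans the two ends of the chain, so the reacting atoms form a ring of five atoms at the transition state.

That leaves several things open. Where do the atoms stand at the start of the stretch in which the bonds change? Where on that stretch does the transition state lie? How far have the two bonds to H4 come at that place? How high is the barrier? And where does the energy end up?

Two conventions come ahead of any number. For the energies, the level is B3LYP-D3(BJ)/def2-SVP in the gas phase and the energies are given in electronic energy, unless something else is named; a barrier is counted from the complex of the two partners. For the bonds, the bond orders are of Wiberg's kind, in the IAO basis.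

Look at the reactant end and keep your eye on three distances: the gap from O4 to N9, the gap from H4 to N8, and the bond that still holds H4 on the water. The calculation finds that at 2% of the stretch of the path in which the bonds change the electronic energy at B3LYP-D3(BJ)/def2-SVP in the gas phase is 12.6 kcal/mol above the complex of the two partners, with N9-O4 at 2.30 Å (bond order 0.09), N8-H4 at 1.73 Å (0.13), O4-H4 at 0.98 Å (0.76).

Next, the place of the top. According to the calculation, the transition state comes at 29% of the stretch of the path in which the bonds change. As for the character of that point, judged by how far the bond changes have come, the transition state is central.

H4 sits between two atoms there, so ask about its two bonds. The calculation finds that at the transition state, N8-H4 and O4-H4 are about equally far along. For the course as a whole, the path runs in one stage.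

Now the height. The calculation gives a barrier of 27.8 kcal/mol in electronic energy above the complex of the two partners at B3LYP-D3(BJ)/def2-SVP in the gas phase. With the energy taken again on the same geometry, it gives a barrier of 27.6 kcal/mol in electronic energy above the complex of the two partners at ωB97M-V/def2-TZVP//B3LYP-D3(BJ)/def2-SVP in the gas phase.

Finally go to the product end and look at the same three distances once again, this time asking whether O4 is attached to N9, whether the former H4 is attached to N8, and what remains between O4 and H4. The calculation finds that at 100% of the stretch of the path in which the bonds change the electronic energy at B3LYP-D3(BJ)/def2-SVP in the gas phase is -7.0 kcal/mol above the complex of the two partners, with N9-O4 at 1.51 Å (bond order 0.93), N8-H4 at 1.03 Å (0.88), O4-H4 at 1.97 Å (0.04).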